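`[BH3-:5][NH3+:7].C[C@@H](Br)[CH:3]=[O:4]`

You have four bonds to deal with in this step: H7-N7 breaks, B5-H5 breaks, H7-O4 forms and H5-C3 forms, as you can read from the reaction as drawn: `[BH3-:5][NH3+:7].C[C@@H](Br)[CH:3]=[O:4]>>[BH2:5][NH2:7].C[C@@H](Br)[CH2:3][OH:4]`.

As drawn, from left to right, this step is a transfer of two hydrogens from an amine borane to a carbonyl group.

What are the molecules on the left? One is the amine borane, in which boron B5 is joined to nitrogen N7, with a formal minus charge on B5 and a formal plus charge on N7. Each of these two atoms carries three hydrogens. The other is an aldehyde, with C3 as its carbonyl carbon and O4 as its carbonyl oxygen. And what do you find on the right? The partner of the amine borane is now neutral aminoborane, with two hydrogens on B5 and two on N7, and formal charges are gone from both atoms. The aldehyde has become an alcohol: C3-O4 drops to a single bond, O4 is the oxygen of a hydroxyl group, and C3 is a methylene carbon. What stands next to C3? A stereocentre that bears the bromine atom and a methyl group.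

Both reaction energies are differences between the separate, relaxed molecules of the two sides, product side less reactant side; geometries, harmonic frequencies and energies are all computed at B3LYP-D3(BJ)/def2-SVP in the gas phase; in this class two molecules become two others. This step has an electronic reaction energy of -25.2 kcal/mol; with zero-point energy it stands at -23.5 kcal/mol: a correction of +1.7 kcal/mol. Zero-point energy is what vibrations hold even at absolute zero: the correction is the product side's zero-point energy less the reactant side's. Whatever the class, over 2,071 computed steps in which two molecules become two others, the largest with 23 non-hydrogen atoms, the middle one of the corrections is +1.2 kcal/mol; four in five stay between -0.2 kcal/mol and +1.8 kcal/mol; so a step of no known class is estimated by its electronic reaction energy plus 1.2 kcal/mol, with 1.4 kcal/mol as the margin. A step run backwards has the opposite correction, though, so that estimate holds only for steps like those counted. In this one class 296 steps are counted: median correction +1.7 kcal/mol, four fifths of them between +1.1 kcal/mol and +2.2 kcal/mol; this step's own correction lies inside that range. With the class known, add 1.7 kcal/mol to a further step's electronic reaction energy to get the one with zero-point energy, with a margin of 0.6 kcal/mol, as far as that range reaches from the median; it is the correction's spread that the margin measures: how accurate the reaction energy is at this level is another matter. For this step the count of molecules alone leads to -24.0 kcal/mol, the calculation to -23.5 kcal/mol: a gap of 0.5 kcal/mol, inside the count's margin of 1.4 kcal/mol. With the class's median, -25.2 kcal/mol plus 1.7 kcal/mol, the estimate for this step, -23.5 kcal/mol, meets the computed value to the tenth; here the class's rule comes nearer.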